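The forecaster reasoned that the charges drawn on the substrate should be very costly in the gas phase. Drawn in full, the reaction is `[O:1]=[c:7]1[nH:3]cccc1.CC(C)(C)O[C@:10](Oc1ccccc1)([N@H+:9]1C[C@H]2C[C@@H](C1)c1cc3nc(-c4ccccc4)cnc3cc12)[O-:2]>>c1c2c([C@H]3C[N:9](C[C@@H]2C3)[C@:10]([OH:2])(OC(C)(C)C)Oc2ccccc2)cc2c1nc(cn2)-c1ccccc1.c1ccc[c:7]([n:3]1)[OH:1]`. In kind, the step is a proton relay through 2-pyridone which converts a zwitterionic tetrahedral adduct into the neutral one. The pyridone is a six-membered ring in which N3 carries H3 and C7, the neighbour of N3, carries O1 as a carbonyl oxygen. In the substrate, C10 has four substituents: a tert-butoxy group, a phenoxy group, O2 with its negative charge, and N9. N9 lies in a ring and is bonded to two methylene carbons, to C10 and to H9, and these four bonds give it a positive charge. Two bonds form, O2-H3 and H9-O1, and two break, N9-H9 and N3-H3. In the product made from the substrate, O2 bears the former H3 and N9 is a neutral amine nitrogen bonded to C10. In the product made from the pyridone, O1 bears the former H9 as a hydroxyl group on C7, and N3 carries no hydrogen.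

The forecaster judged O2 to be an extremely strong base. The forecaster judged N9 to be a very acidic ammonium centre because its carbon carried three oxygens. The forecaster reasoned that neutralising both charges should release a great deal of energy and that the barrier should be very shallow. The forecaster pictured the transition state as very early. The forecaster reasoned that O2 should supply the strongest driving force, so H3 should run ahead and N3-H3 should be clearly stretched past its normal length. The forecaster assumed that the proton on N9 would be polarised towards O1, so N9-H9 should be stretched less than N3-H3.

The height of the barrier is the next matter. Geometries and energies were taken from OrbMol v2, which is a neural network potential. The scale is gas-phase electronic energy, from the path's first minimum; at the start of the path the molecules form a single complex. For this step the calculation yields a barrier of 7.7 kcal/mol. The blind forecast of 3.0 kcal/mol for the barrier turned out 4.7 kcal/mol too low. The barrier counts from one arrangement and conformer of the partners, and a lower one is not ruled out.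

The two bonds that form come next. H9-O1 at the transition state, 1.39 Å, is longer than O2-H3, 1.08 Å. In the products the optimised structures have O2-H3 measuring 1.00 Å at the path's product end and an H9-O1 distance of 0.99 Å at the end of the path. GFN2-xTB yielded the bond orders, of Wiberg's kind. The forming bonds carry a bond order of 0.61 for O2-H3 at the saddle point and a bond order of 0.27 for H9-O1. Among the carbon-oxygen bonds, the computed values are a bond order of 1.10 for C10-O2 and a bond order of 1.35 for O1-C7. The two breaking bonds appear with a bond order of 0.62 for N9-H9 and a bond order of 0.25 for N3-H3.

Their lengths remain to be compared across the two pictures. The reactant structure has an N9-H9 distance of 1.04 Å at the reactant end of the path and an N3-H3 distance of 1.04 Å in the path's first minimum. On the ammonium side, the saddle point shows N9-H9 measuring 1.15 Å at the transition state. The guess of 1.15 Å for N9-H9 proved right to the printed digit. On the pyridone side, the optimised saddle point shows an N3-H3 length of 1.47 Å at the saddle. The forecast of 1.25 Å for N3-H3 proved 0.22 Å too short. The potential imitates ωB97M-V with def2-TZVPD. The energy of the saddle point was lowered by three tenths of a kcal/mol, to match DFT on steps of this kind. Zero-point energy is not part of the electronic energies, while a hydrogen moves in this step.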